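How high is the barrier for this step on boron, and what does its transition state look like?

Let us begin with what a forecaster had in hand: the structures, the bonds that change, the level and the medium. It saw no number of the calculation, so it had no energy, no distance and no bond order to lean on. The step as drawn is this: `CC(C)(C)C[CH:8]=[O+:7][BH3-:5]>>CC(C)(C)C[CH2:8][O:7][BH2:5]`. The step drawn here, read from left to right, is a hydride shift from boron to carbon in the Lewis adduct of a borane and a carbonyl compound.

Read the left side first. B5 carries three hydrogens, H5 among them, and is bonded to O7. O7 has a formal positive charge and B5 a formal negative one, and O7 is double-bonded to C8. C8 holds one hydrogen and a neopentyl group. On the right side the former H5 sits on C8, O7 has two single bonds, and both formal charges are gone. H5-C8 forms and B5-H5 breaks.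

From there the forecaster reasoned that the positively charged oxygen should leave C8 strongly electrophilic. The forecaster thought the neopentyl group should raise the barrier only marginally. It expected the hydrogens on boron to be hydridic, with one of them already close to C8. The forecaster concluded that little reorganisation would be needed, and it judged that these points should fix its figure for the barrier. It also expected an early transition state. B5-H5 would be stretched only moderately at that point, and H5-C8 would still be long.

Now to the calculation, beginning with the distances. The path runs in one stage, and the saddle point has a single imaginary frequency of 266i cm-1.

Take the boron-hydrogen bond that has to give way. The calculation starts it at B5-H5 at 1.22 Å at the reactant end of the path and then has B5-H5 at 1.25 Å at the transition state. The forecast of 1.33 Å for B5-H5 came out 0.08 Å too long, which counts as a hit.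

The other bond is the new one between the migrating hydrogen and carbon. Here the optimised structures have H5-C8 at 1.10 Å at the product end of the path and H5-C8 at 2.07 Å at the transition state. On the carbon side, the forecast of 1.50 Å for H5-C8 came out 0.57 Å too short.

Next comes the question of height. The level is ωB97X-D/def2-TZVP//B3LYP-D3(BJ)/def2-SVP in the gas phase and the energies are given in electronic energy, unless something else is named; a barrier is counted from the minimum at the reactant end of the path. The energy balance of the step is a -36.8 kcal/mol reaction energy in electronic energy between the minima at the two ends of the path at ωB97X-D/def2-TZVP//B3LYP-D3(BJ)/def2-SVP in the gas phase. For the climb itself, on the geometries optimised at B3LYP-D3(BJ)/def2-SVP, the saddle point's and those of the minima on both sides, the barrier in electronic energy above the minimum at the reactant end of the path in the gas phase comes to 16.3 kcal/mol at B3LYP-D3(BJ)/def2-SVP, 15.4 kcal/mol at B3LYP-D3(BJ)/def2-TZVP, 14.3 kcal/mol at M06-2X/6-311+G(d,p), 15.5 kcal/mol at ωB97X-D/def2-SVP and 14.6 kcal/mol at ωB97X-D/def2-TZVP. The blind forecast of 9.0 kcal/mol for the barrier in electronic energy above the minimum at the reactant end of the path at ωB97X-D/def2-TZVP//B3LYP-D3(BJ)/def2-SVP in the gas phase came out 5.6 kcal/mol too low.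

Continuum solvent models give a further look at the same climb. Going from the gas phase to the SMD (solvation model based on density) continuum model of toluene at B3LYP-D3(BJ)/def2-SVP, in electronic energy, raises the barrier, counted from the reactant at its lowest located minimum, by 1.6 kcal/mol. Going from the gas phase to the SMD (solvation model based on density) continuum model of acetonitrile at B3LYP-D3(BJ)/def2-SVP, in electronic energy, raises the barrier, counted from the reactant at its lowest located minimum, by 3.3 kcal/mol.

That leaves the look of the transition state, and for this we need bond orders. Charges are IAO charges and bond orders are Wiberg bond orders in the IAO basis, at B3LYP-D3(BJ)/def2-SVP. The two bonds drawn as forming and breaking stand at an H5-C8 bond order of 0.07 at the transition state and a B5-H5 bond order of 0.86. Over the whole step as drawn, C8-O7 drops to a single bond. Beside the first pair, the calculation has a C8-O7 bond order of 1.51 and a B5-O7 bond order of 0.57.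

Now turn these orders into progress along the path. H5-C8 has covered 4% of the way to its product bond order, and B5-H5 has covered 10% of the way to its product bond order. The motion at the saddle point can be read as well: H5-C8 makes up 99% of the stretching of the two forming and breaking bonds in the imaginary mode, and B5-H5 makes up 1% of the stretching of the two forming and breaking bonds in the imaginary mode. The two forming and breaking bonds have made 7% of their change in bond order on average at the transition state. As to where the saddle point lies on the path, the blind forecast that the transition state would be early holds: this is an early transition state.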